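Let us write the step on the board and name what has to happen to its bonds: `C[CH:1]=[N+:8]=[N-:3].C/[CH:5]=[CH:4]/C>>C[C@@H:1]1[N:8]=[N:3][C@@H:4](C)[CH:5]1C` asks us to form C1-C5 and N3-C4, and both are new bonds between atoms that start out in separate molecules. As drawn, from left to right, this step is a 1,3-dipolar cycloaddition of a diazo compound to an alkene.

Take the left side slowly. The diazo compound `C[CH:1]=[N+:8]=[N-:3]` has C1 carrying one methyl group and a hydrogen. C1 is bonded to N8, and N8 is bonded to N3, the terminal nitrogen. Formal charges sit on the two nitrogens, plus on N8 and minus on N3. The alkene `C/[CH:5]=[CH:4]/C` has C4 and C5 joined by a double bond, with one methyl group on each carbon.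

Now the right side. C1-N8 drops to a single bond, and C5-C4 drops to a single bond. The drawing keeps a double bond between N8 and N3, and both nitrogens are drawn uncharged. The product `C[CH:5]1[C@H:1](C)[N:8]=[N:3][C@H:4]1C` is a ring of five atoms, with a methyl group on each of its three carbons. The ring runs C1, N8, N3, C4, C5 and back to C1.

What is open for us is the place of the saddle point on the path, its height, and its character. We settle two conventions and then walk. For everything that comes, unless the sentence names something else, read every energy as electronic energy at B3LYP-D3(BJ)/def2-SVP in the gas phase and every barrier as measured from the complex of the two partners. The bond orders are of Wiberg's kind, in the IAO basis.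

We begin at the reactant end and keep our eyes on C1-C5 and N3-C4. Where does the transition state lie? The transition state lies at 39% of the stretch of the path in which the bonds change. Looking at C1-C5 and N3-C4 at that saddle point, once 39% of the stretch of the path in which the bonds change lies behind, the electronic energy at B3LYP-D3(BJ)/def2-SVP in the gas phase has come to 17.8 kcal/mol above the complex of the two partners; C1-C5 measures 2.28 Å (bond order 0.34), N3-C4 measures 2.27 Å (0.30).

How high is the saddle point? The calculation gives a 17.8 kcal/mol barrier in electronic energy above the complex of the two partners at B3LYP-D3(BJ)/def2-SVP in the gas phase. Beside it we set a 20.4 kcal/mol barrier in electronic energy above the complex of the two partners at ωB97M-V/def2-TZVP//B3LYP-D3(BJ)/def2-SVP in the gas phase.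

Is this saddle point early or late? Early or late is judged here by the bond orders: on average the two forming bonds have come 33% of their way at the transition state (early under 40%, late over 60%), which makes it early; the place on the way, in per cent of the stretch, is a second measure. The path has a single stage.

Our next stop looks at C1-C5 and N3-C4 once more. Once 99% of the stretch of the path in which the bonds change lies behind, the electronic energy at B3LYP-D3(BJ)/def2-SVP in the gas phase has come to 23.4 kcal/mol below the complex of the two partners; C1-C5 measures 1.62 Å (bond order 0.94), N3-C4 measures 1.64 Å (0.89). The path goes on beyond the point at 99% of that stretch: the energy there is still 6.4 kcal/mol above the minimum at the product end of the path. The step as a whole comes out with a reaction energy of -29.8 kcal/mol in electronic energy between the minima at the two ends of the path at B3LYP-D3(BJ)/def2-SVP in the gas phase. B3LYP-D3(BJ)/def2-SVP puts this step's reaction energy too high: on the same geometries ωB97M-V/def2-TZVP gives -37.3 kcal/mol.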